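`N[C:8](O/[CH:1]=[CH:3]/O)=[O:4]`

A: Two new bonds have to be made, C8-C1 and C3-O4. No bond is cut outright. The reaction as drawn is `N[C:8](O/[CH:1]=[CH:3]/O)=[O:4]>>N[C:8]12O[CH:1]1[CH:3](O)[O:4]2`.

B: Take me through the reactant, `N[C:8](O/[CH:1]=[CH:3]/O)=[O:4]`. Where do these four atoms sit?

A: C8 is the carbon that carries the amino group, the doubly bonded O4 and the oxygen that links it to C1. C1 is doubly bonded to C3, and C3 bears the hydroxyl group.

B: Then what becomes of the two double bonds?

A: C1-C3 drops to a single bond. C8-O4 drops to a single bond as well. The product is `N[C:8]12O[CH:1]1[CH:3](O)[O:4]2`.

B: Count its rings for me.

A: There is a ring of three atoms made of C8, the linking oxygen and C1. Fused to it along C8-C1 is a ring of four atoms: C8, C1, C3 and O4.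

B: And at the saddle point?

A: There the reacting atoms form a ring of four atoms, C8, C1, C3 and O4.

B: Now the questions. How high is the barrier of this closure? How much does the number move when the same stationary points are evaluated with another method? Where do the geometries come from?

A: The convention comes ahead of any energy: the level is B3LYP-D3(BJ)/def2-SVP in the gas phase and the energies are given in electronic energy, unless something else is named; a barrier is counted from the minimum at the reactant end of the path. The saddle point and both minima were optimised there, and the other levels are single points on those structures.

B: Good. The barriers, then, one level after another.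

A: For this closure, on the geometries optimised at B3LYP-D3(BJ)/def2-SVP, the saddle point's and those of the minima on both sides, the barrier in electronic energy above the minimum at the reactant end of the path in the gas phase comes to 74.7 kcal/mol at B3LYP-D3(BJ)/def2-SVP, 74.7 kcal/mol at B3LYP/def2-SVP and 69.5 kcal/mol at ωB97M-V/def2-TZVP.

B: What lies at the other end of the path?

A: At the geometry's own level the calculation finds a reaction energy in electronic energy between the minima at the two ends of the path at B3LYP-D3(BJ)/def2-SVP in the gas phase that comes to 51.0 kcal/mol. The next level yields a reaction energy in electronic energy between the minima at the two ends of the path at B3LYP/def2-SVP//B3LYP-D3(BJ)/def2-SVP in the gas phase that comes to 51.0 kcal/mol. The third level returns a reaction energy in electronic energy between the minima at the two ends of the path at ωB97M-V/def2-TZVP//B3LYP-D3(BJ)/def2-SVP in the gas phase that comes to 42.9 kcal/mol.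

B: Now the shifts of the barrier against the geometry's own level, in the same order.

A: For the second level, going from B3LYP-D3(BJ)/def2-SVP to B3LYP/def2-SVP//B3LYP-D3(BJ)/def2-SVP, in electronic energy in the gas phase, moves the barrier, counted from the minimum at the reactant end of the path, by 0.0 kcal/mol, which counts as about the same.

B: And the third?

A: For that one, going from B3LYP-D3(BJ)/def2-SVP to ωB97M-V/def2-TZVP//B3LYP-D3(BJ)/def2-SVP, in electronic energy in the gas phase, lowers the barrier, counted from the minimum at the reactant end of the path, by 5.2 kcal/mol.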